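In `C[c:3]1[n:7][n:1][cH:5][n:6][n:4]1.CO[C:2]#[C:11]C>>CO[C:2]1=[C:11](C)[C@@H:5]2[N:1]=[N:7][C@@:3]1(C)[N:4]=[N:6]2`, a methyl group sits on C3 and a hydrogen on C5 of the ring, while a methoxy group sits on C2 and a methyl group on C11 of the alkyne. As drawn, from left to right, this step is a Diels-Alder reaction of an azine with an alkyne. The azine is a ring of four nitrogens and two carbons, running C3, N7, N1, C5, N6, N4 and back to C3, so C3 and C5 stand opposite each other, each flanked by two nitrogens. The alkyne has C2 and C11 joined by a triple bond. Two bonds form: C3-C2 joins the methyl-bearing ring carbon to the methoxy-bearing alkyne carbon, and C5-C11 joins the ring carbon with the hydrogen to the methyl-bearing alkyne carbon. C2-C11 becomes a double bond. In the ring, C3-N4, C3-N7, N6-C5 and N1-C5 drop to single bonds, and N4-N6 and N7-N1 rise to double bonds. New in the product is a bicyclic skeleton: C3 and C5 are bridgehead carbons linked by three two-atom bridges, and each now bears four single bonds. In this class two molecules meet at the saddle point; level, geometries and harmonic frequencies: B3LYP-D3(BJ)/def2-SVP, gas phase; both barriers count from the separated molecules. The energy that vibrations keep at absolute zero, the zero-point energy, differs between starting point and saddle point: that difference is added to the electronic barrier. On this step a correction of +1.6 kcal/mol links the electronic barrier, 13.1 kcal/mol, to the barrier with zero-point energy, 14.7 kcal/mol. Four in five corrections among 182 counted steps of this class fall between +0.8 kcal/mol and +1.5 kcal/mol; the median is +1.1 kcal/mol; the step told here lies over that range. An estimate for a further step of the class: its electronic barrier and 1.1 kcal/mol on top, give or take 0.4 kcal/mol; at least four counted steps in five bear that out. Applied here the rule yields 14.2 kcal/mol, the calculation 14.7 kcal/mol; that leaves 0.5 kcal/mol, which is outside the margin.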